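`C/[N+:9]([CH2-:3])=[CH:2]/C#N.CO[CH:4]=[CH2:1]`

The bonds to be made are C2-C4 and C3-C1, in this reaction: `C/[N+:9]([CH2-:3])=[CH:2]/C#N.CO[CH:4]=[CH2:1]>>CO[C@H:4]1[C@H:2](C#N)[N:9](C)[CH2:3][CH2:1]1`. The step drawn here, read from left to right, is a 1,3-dipolar cycloaddition of an azomethine ylide to an alkene.

The left side holds two molecules. The azomethine ylide has a chain of three atoms, C3, N9 and C2, with N9 as its middle atom. C3 is a methylene end that carries the formal negative charge. N9 carries the formal positive charge and a methyl group, and a double bond joins it to C2. C2 bears one hydrogen and a cyano group. The alkene is methyl vinyl ether: C4 bears one hydrogen and a methoxy group, and C1 is the methylene end, joined to C4 by a double bond. The right side holds one molecule, a saturated five-membered ring of one nitrogen atom and four carbon atoms. In it, the new bond C2-C4 joins the cyano-bearing carbon to the methoxy-bearing carbon, and the new bond C3-C1 joins the two methylene ends. C4-C1 drops to a single bond. The double bond from nitrogen to the cyano-bearing carbon is drawn single in the product, and both formal charges are gone. Neither side shows a bond broken outright. C2 and C4 are stereocentres in the product as drawn.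

Each reaction energy is taken between the separate, relaxed molecules of the two sides; the two levels differ in how the energy is computed, not in the structures: the geometries are those of B3LYP-D3(BJ)/def2-SVP; the energies are electronic, in the gas phase. For this step the calculation gives a reaction energy of -55.7 kcal/mol at M06-2X/def2-TZVP and of -60.2 kcal/mol at ωB97M-V/def2-TZVP; that is a shift of -4.5 kcal/mol. Within the class, over 449 counted steps, shifts run from -5.3 kcal/mol to -3.6 kcal/mol in eight cases of ten, with a median of -4.5 kcal/mol; among those counted, this step lies inside that span. With a further step of this class in hand, the estimate of the reaction energy at ωB97M-V/def2-TZVP is the value at M06-2X/def2-TZVP less 4.5 kcal/mol, give or take 0.9 kcal/mol (how far that span reaches from its median); such a margin covers the move from one level to the other and says nothing of the error left at the second. On this step -55.7 kcal/mol less 4.5 kcal/mol gives -60.2 kcal/mol, which is the value computed at ωB97M-V/def2-TZVP to the tenth.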